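Made and broken in `C=C(C)[C:3](C[CH2:9][OH:2])=[O:8]>>C=C(C)[CH:3](C[CH:9]=[O:2])[OH:8]`: C3-H9 and O8-H2 to make, C9-H9 and O2-H2 to break. What changes in this step is this: a carbon-hydrogen bond forms, a hydrogen-oxygen bond forms, a carbon-hydrogen bond breaks, a hydrogen-oxygen bond breaks, a carbon-oxygen single bond becomes a double bond and a carbon-oxygen double bond becomes a single bond; the class of this step holds steps that start from one molecule, taken from two public data sets and computed anew, that share one pattern of such changes with it. In the steps of one class the same bonds change and the same ones share an atom; the members have at most 10 non-hydrogen atoms.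

The reactant, `C=C(C)[C:3](=[O:8])C[CH2:9][OH:2]`, is a neutral open-chain hydroxy ketone. C3 is the carbonyl carbon, double-bonded to O8, and it carries two carbon groups: an alkene carbon that bears a methyl group and a terminal methylene, and the chain methylene that links C3 to C9. C9 is the alcohol end of the chain. It bears O2, that same chain methylene and two hydrogens, of which H9 is the one that reacts. O2 is a hydroxyl oxygen carrying H2. H9 passes from C9 to C3 and H2 passes from O2 to O8, in the same step. C9-O2 rises to a double bond and C3-O8 drops to a single bond. At the saddle point the reacting atoms C3, H9, C9, O2, H2 and O8 form a ring of six atoms. New in the product, `C=C(C)[CH:3]([OH:8])C[CH:9]=[O:2]`, a hydroxy aldehyde: C3 now bears the former H9 and a hydroxyl group on O8, and C9 is an aldehyde carbon with one hydrogen and a carbonyl oxygen, O2.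

Barriers from the minimum at the reactant end of the path, in electronic energy, in the gas phase, on geometries optimised at B3LYP-D3(BJ)/def2-SVP. 57.6 kcal/mol at B3LYP/def2-SVP, 57.0 kcal/mol at B3LYP-D3(BJ)/def2-SVP: this step's barrier moves by -0.6 kcal/mol between the two. The 80 steps of its class computed alike show -0.5 kcal/mol in the median for that change, eight of ten between -1.2 kcal/mol and +0.1 kcal/mol: this step lies inside that span. The class's median move, -0.5 kcal/mol, is small: what counts on a next step of this class computed alike is the allowance: the barrier at B3LYP/def2-SVP with the median added came within 0.7 kcal/mol of the barrier at B3LYP-D3(BJ)/def2-SVP in eight of ten or more of these steps. This step's own barriers, 57.6 kcal/mol at B3LYP/def2-SVP and 57.0 kcal/mol at B3LYP-D3(BJ)/def2-SVP, differ by 0.6 kcal/mol; the sum with the median, 57.1 kcal/mol, is 0.1 kcal/mol off, within the allowance. This step is itself among the 80 steps counted.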